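`C[C:2]1(C)[O:5][CH:9]=[C:3]1c1ncco1>>C[C:2](C)=[C:3](c1ncco1)[CH:9]=[O:5]`

`CCC(=O)[C:3]1=[CH:9][O:5][C:2]1(C)C>>CCC(=O)[C:3]([CH:9]=[O:5])=[C:2](C)C`

Each of the two reactions drawn here, read from left to right, is a four-electron ring opening of a 2H-oxete.

What stays the same in both reactions is the core. Each starting molecule is a four-membered ring of one oxygen and three carbons, with one double bond in the ring. Going round the ring, O5 is bonded to C2, which carries two methyl groups; C2 is bonded to C3; C3 is double-bonded to C9, which carries a hydrogen; and C9 is bonded to O5. In both the oxazol-2-yl member and the propanoyl member, O5-C2 breaks. No bond forms between atoms that start unbonded. O5-C9 rises to a double bond, C3-C2 rises to a double bond, and C9-C3 drops to a single bond. Each product is an open-chain aldehyde: C9 is the aldehyde carbon, O5 its oxygen, and C9 sits on C3 of a tetrasubstituted alkene whose other end, C2, holds the two methyl groups. The one change is the group on C3. The oxazol-2-yl member has an oxazole ring there, joined through the carbon between its oxygen and nitrogen. The propanoyl member has a ketone carbonyl there, with an ethyl group on the carbonyl carbon. Either way the group sits directly on a reacting atom, C3, next to C2, the carbon that loses O5.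

Every barrier below is an electronic energy in the gas phase; both members' barriers are counted from the reactant at its lowest located minimum; the geometries come from B3LYP-D3(BJ)/def2-SVP for both levels; which barrier is the lower is said only for gaps over 1.0 kcal/mol.

At B3LYP/def2-SVP the barrier is 23.3 kcal/mol for the oxazol-2-yl member and 20.7 kcal/mol for the propanoyl member, a gap of 2.6 kcal/mol with the propanoyl member as the lower.

At B3LYP-D3(BJ)/def2-SVP the calculation gives 22.4 kcal/mol for the oxazol-2-yl member and 19.7 kcal/mol for the propanoyl member; the propanoyl member's is the lower by 2.7 kcal/mol.

The change from B3LYP/def2-SVP to B3LYP-D3(BJ)/def2-SVP moves the oxazol-2-yl member's barrier by -0.9 kcal/mol and the propanoyl member's by -1.0 kcal/mol; taken as the propanoyl member's barrier less the oxazol-2-yl member's, the gap is -2.6 kcal/mol at B3LYP/def2-SVP and -2.7 kcal/mol at B3LYP-D3(BJ)/def2-SVP, a move of 0.1 kcal/mol.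

Taking the counted pairs of the class together, 368 pairs of 264 reactions, the median size of a barrier's move is 0.5 kcal/mol, that of a gap's move 0.2 kcal/mol; 0.4 kcal/mol or less holds for eight of ten gaps; of the 294 pairs whose gap is called at B3LYP/def2-SVP, the order is kept at B3LYP-D3(BJ)/def2-SVP by 290, turned round by none and too close to call for 4; the count holds this pair too.

As for a further pair of this class, the estimate of the gap at B3LYP-D3(BJ)/def2-SVP is the gap at B3LYP/def2-SVP, to within 0.4 kcal/mol in eight cases of ten; a single barrier is another matter: its median move, 0.5 kcal/mol, is at least twice the gap's, 0.2 kcal/mol; these numbers are on the change of level alone, not on how true either level is.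

With 0.1 kcal/mol, the move of this pair's gap lies within the 0.4 kcal/mol that eight of ten keep; the pair's order holds: the propanoyl member has the lower barrier at B3LYP/def2-SVP and at B3LYP-D3(BJ)/def2-SVP.

How often such an estimate holds was counted on some computed cases of the class; for further cases it may hold less often.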